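Here is the step as a synthetic chemist would draw it: `CC1(C)Oc2ccc(C#N)cc2[C@H]([N:8](C)CCC[CH2:6][Br:1])[C@H]1O>>CC1(C)Oc2ccc(C#N)cc2[C@H]([N+:8]2(C)CCC[CH2:6]2)[C@H]1O.[Br-:1]`. N8 carries a methyl group, a ring carbon and a four-carbon chain. That ring carbon is joined to the aromatic ring, which bears the cyano group, and to the carbon bearing the hydroxyl group. C6 is the methylene at the far end of the chain and bears Br1, and three more methylene groups separate it from N8. Two bonds change: N8-C6 forms and C6-Br1 breaks. In the product, N8 bears a formal positive charge and Br1 is bromide. The product also carries a new five-membered ring.

The step is a ring closure in which an amine drives out bromide from its own chain.

The forecaster reasoned that a neutral molecule giving separated charges should raise the barrier. The forecaster expected a late transition state with a stretched carbon-bromine bond. The forecaster thought that the short chain should help, because few torsions would freeze. It reasoned that a bent approach of N8 to C6 and the groups on N8 should raise the barrier. It argued that contact between the hydroxyl group and the departing bromide could lower the barrier.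

Now the geometry, beginning with the reactant, which has C6-Br1 at 1.95 Å at the path's start. The optimised saddle point shows 1.97 Å for N8-C6 and 2.51 Å for C6-Br1 in the transition structure. Take the forming bond: the forecast of 2.05 Å for N8-C6 is 0.08 Å longer than the calculated value. The forecast of 2.50 Å for C6-Br1 is 0.01 Å shorter than the calculated value.

A length alone leaves open how much bonding remains, and the Wiberg bond orders are those of GFN2-xTB. The same saddle point carries N8-C6 with a bond order of 0.36 at the saddle point, alongside C6-Br1 with a bond order of 0.53. The product side has N8-C6 at 1.52 Å at the product end.

How high is the climb? The origin of energies and coordinates is a neural network potential, OrbMol v2. Energies are gas-phase free energy (low modes treated after Grimme, 298 K, 1 atm), counted from the starting minimum, except where stated. The calculation arrives at a 32.0 kcal/mol barrier. The blind guess of 24.0 kcal/mol for the barrier lies 8.0 kcal/mol under the calculated value. Last comes an 8.5 kcal/mol reaction energy between the minima at either end, where the products remain together as an ion pair. The barrier comes from one initial conformer. The potential imitates ωB97M-V/def2-TZVPD. The uphill reaction energy belongs to the gas phase. A polar solvent stabilises the ammonium and bromide ions, and there such a ring closure runs downhill.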